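`Fc1c(F)c(F)c([N:4]=[N+:1]=[N-:3])c(F)c1F.CS(=O)(=O)[C:9]#[N:2]`

Notes to self, azide plus cyano group. N4 is the azide nitrogen that carries the aryl ring, a pentafluorophenyl group, and both ring carbons next to the one bonded to N4 bear fluorine. N1 is the central azide nitrogen with the formal plus charge, N3 the terminal one with the formal minus charge. On the other molecule, C9 is triple-bonded to N2 and also bonded to the sulfur of a methylsulfonyl group. The step as drawn: `Fc1c(F)c(F)c([N:4]=[N+:1]=[N-:3])c(F)c1F.CS(=O)(=O)[C:9]#[N:2]>>CS(=O)(=O)[c:9]1[n:4](-c2c(F)c(F)c(F)c(F)c2F)[n:1][n:3][n:2]1`.

The step drawn here, read from left to right, is a 1,3-dipolar cycloaddition of an organic azide to a cyano group.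

Two bonds form, N4-C9 and N3-N2. The product ring has five members, four nitrogens and one carbon, with the aryl ring on N4 and the methylsulfonyl group on C9. How high is the saddle point between these two sides, and how much energy separates the sides? How far does each number depend on the level it is taken at?

The saddle point and the minima on both sides were optimised at B3LYP-D3(BJ)/def2-SVP, and every other level in these notes is a single point on those geometries. Here the level is B3LYP-D3(BJ)/def2-SVP in the gas phase, energies are told in electronic energy and a barrier is measured from the separated molecules, save where something else is named. Starting from the geometry's own level, the climb comes out as a barrier of 8.6 kcal/mol at B3LYP-D3(BJ)/def2-SVP in the gas phase, in electronic energy, above the separated molecules. Between the two sides lies a -35.9 kcal/mol reaction energy at B3LYP-D3(BJ)/def2-SVP in the gas phase, in electronic energy, between the separate, relaxed molecules of the two sides.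

Now a swap of basis set, with B3LYP-D3(BJ)/6-31G(d) as the single point. The saddle point now stands at a barrier of 9.1 kcal/mol at B3LYP-D3(BJ)/6-31G(d)//B3LYP-D3(BJ)/def2-SVP in the gas phase, in electronic energy, above the separated molecules. For the two sides, this single point has a -36.8 kcal/mol reaction energy at B3LYP-D3(BJ)/6-31G(d)//B3LYP-D3(BJ)/def2-SVP in the gas phase, in electronic energy, between the separate, relaxed molecules of the two sides. Going from B3LYP-D3(BJ)/def2-SVP to B3LYP-D3(BJ)/6-31G(d)//B3LYP-D3(BJ)/def2-SVP, in electronic energy in the gas phase, moves the barrier, counted from the separated molecules, by 0.5 kcal/mol: the two values count as about the same.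

Next a swap of functional and basis set at once, with M06-2X/def2-TZVP as the single point. Here the saddle point stands at a barrier of 19.3 kcal/mol at M06-2X/def2-TZVP//B3LYP-D3(BJ)/def2-SVP in the gas phase, in electronic energy, above the separated molecules. The two sides are separated by a -31.8 kcal/mol reaction energy at M06-2X/def2-TZVP//B3LYP-D3(BJ)/def2-SVP in the gas phase, in electronic energy, between the separate, relaxed molecules of the two sides. Going from B3LYP-D3(BJ)/def2-SVP to M06-2X/def2-TZVP//B3LYP-D3(BJ)/def2-SVP, in electronic energy in the gas phase, raises the barrier, counted from the separated molecules, by 10.7 kcal/mol.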